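`FC(F)(F)[C:8]#[N+:3][O-:5].CCOC(=O)[C:6]#[CH:1]`

The ring to keep in mind: at the saddle point the reacting atoms C8, N3, O5, C1 and C6 form a ring of five, and the reaction as drawn is `FC(F)(F)[C:8]#[N+:3][O-:5].CCOC(=O)[C:6]#[CH:1]>>CCOC(=O)[c:6]1[c:8](C(F)(F)F)[n:3][o:5][cH:1]1`.

As drawn, from left to right, this step is a 1,3-dipolar cycloaddition of a nitrile oxide to an alkyne.

Left side, atom by atom. In `[O-:5][N+:3]#[C:8]C(F)(F)F`, C8 carries the trifluoromethyl group and is triple-bonded to N3, and N3 is bonded to O5. N3 has the formal plus charge, O5 the formal minus. In `[CH:1]#[C:6]C(=O)OCC`, the triple bond joins C6, which carries the ester group, to C1, the terminal carbon with its hydrogen. Right side, `CCOC(=O)[c:6]1[cH:1][o:5][n:3][c:8]1C(F)(F)F`: C8 is now bonded to C6, and O5 is bonded to C1. Two bonds form, C8-C6 and O5-C1. The trifluoromethyl group and the ester group sit on neighbouring ring carbons, and the hydrogen stays on C1.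

The saddle point and the minima on both sides were optimised at B3LYP-D3(BJ)/def2-SVP in the gas phase. Every other level in these notes is a single point on those structures. Open questions for my later self: how high is the saddle point above the two separated molecules? How much does that number change from level to level with the structures held fixed? And what does each level give for the whole step?

Convention for these notes: unless the sentence names something else, read every energy as electronic energy at B3LYP-D3(BJ)/def2-SVP in the gas phase and every barrier as measured from the separated molecules.

The starting number for this saddle point is a 6.3 kcal/mol barrier above the separated molecules, in electronic energy at B3LYP-D3(BJ)/def2-SVP in the gas phase. Next on my list, with the basis set of the optimisation, comes a 6.8 kcal/mol barrier above the separated molecules, in electronic energy at PBE0-D3(BJ)/def2-SVP//B3LYP-D3(BJ)/def2-SVP in the gas phase. Two levels share a second basis set, and the first of them gives a 13.5 kcal/mol barrier above the separated molecules, in electronic energy at M06-2X/def2-TZVP//B3LYP-D3(BJ)/def2-SVP in the gas phase. Its partner on that basis set gives a 10.8 kcal/mol barrier above the separated molecules, in electronic energy at ωB97M-V/def2-TZVP//B3LYP-D3(BJ)/def2-SVP in the gas phase. The last level brings a basis set of its own, and there the calculation finds an 11.9 kcal/mol barrier above the separated molecules, in electronic energy at ωB97X-D/6-311+G(d,p)//B3LYP-D3(BJ)/def2-SVP in the gas phase.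

Now the reaction energies, in the same order of levels. The list opens with a reaction energy of -91.3 kcal/mol between the separate, relaxed molecules of the two sides, in electronic energy at B3LYP-D3(BJ)/def2-SVP in the gas phase. Second comes a reaction energy of -99.2 kcal/mol between the separate, relaxed molecules of the two sides, in electronic energy at PBE0-D3(BJ)/def2-SVP//B3LYP-D3(BJ)/def2-SVP in the gas phase. The third entry is a reaction energy of -91.7 kcal/mol between the separate, relaxed molecules of the two sides, in electronic energy at M06-2X/def2-TZVP//B3LYP-D3(BJ)/def2-SVP in the gas phase. The fourth is a reaction energy of -95.0 kcal/mol between the separate, relaxed molecules of the two sides, in electronic energy at ωB97M-V/def2-TZVP//B3LYP-D3(BJ)/def2-SVP in the gas phase. The list closes with a reaction energy of -92.6 kcal/mol between the separate, relaxed molecules of the two sides, in electronic energy at ωB97X-D/6-311+G(d,p)//B3LYP-D3(BJ)/def2-SVP in the gas phase.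

Back to the saddle point, with each barrier set against the one from the level of the geometry. For the level on the same basis set, from B3LYP-D3(BJ)/def2-SVP to PBE0-D3(BJ)/def2-SVP//B3LYP-D3(BJ)/def2-SVP the barrier, counted from the separated molecules, moves by 0.5 kcal/mol: the two values count as about the same; both barriers are in electronic energy in the gas phase. For the first of the pair on the second basis set, from B3LYP-D3(BJ)/def2-SVP to M06-2X/def2-TZVP//B3LYP-D3(BJ)/def2-SVP the barrier, counted from the separated molecules, rises by 7.2 kcal/mol; both barriers are in electronic energy in the gas phase. For its partner, from B3LYP-D3(BJ)/def2-SVP to ωB97M-V/def2-TZVP//B3LYP-D3(BJ)/def2-SVP the barrier, counted from the separated molecules, rises by 4.5 kcal/mol; both barriers are in electronic energy in the gas phase. And for the level with its own basis set, from B3LYP-D3(BJ)/def2-SVP to ωB97X-D/6-311+G(d,p)//B3LYP-D3(BJ)/def2-SVP the barrier, counted from the separated molecules, rises by 5.6 kcal/mol; both barriers are in electronic energy in the gas phase.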